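`CO[C:9](=O)[CH-:7]S(C)(=O)=O.CC[C:8](=[CH2:6])[CH:4]=[O:3]`

C7-C6 is the one new bond I have to make in `CO[C:9](=O)[CH-:7]S(C)(=O)=O.CC[C:8](=[CH2:6])[CH:4]=[O:3]>>CC/[C:8]([CH2:6][C@H:7](S(C)(=O)=O)[C:9](=O)OC)=[CH:4]/[O-:3]`. Nothing is drawn as breaking outright. C6-C8 drops to a single bond. C8-C4 rises to a double bond. C4-O3 drops to a single bond. Now I check the partners. In `CO[C:9](=O)[CH-:7]S(C)(=O)=O`, C7 bears the formal negative charge and is bonded to the ester carbon C9 and to the sulfur of the methylsulfonyl group. In `[CH2:6]=[C:8]([CH:4]=[O:3])CC`, C6 is a methylene end, and C8 carries the ethyl group and the aldehyde carbon C4. In `CC/[C:8](=[CH:4]/[O-:3])[CH2:6][C@@H:7]([C:9](=O)OC)S(C)(=O)=O`, the formal negative charge stands on O3, and C7 keeps its hydrogen. The step drawn here, read from left to right, is a conjugate addition to an unsaturated carbonyl compound.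

I have the structures and the bond changes. Now the real question: how high is the barrier? And which number do I mean when I say the barrier? I will take one saddle point and go through its numbers one at a time.

I need a convention before I quote anything. Unless something else is named, an energy here is an electronic energy at ωB97M-V/def2-TZVP on geometries from B3LYP-D3(BJ)/ma-def2-SVP (with p functions on hydrogen) in a conductor-like polarizable continuum model of dimethyl sulfoxide, and a barrier is counted from the separated molecules; the geometries were optimised in that medium too. I start with the bare electronic energy, where the calculation gives a barrier in electronic energy above the separated molecules at ωB97M-V/def2-TZVP//B3LYP-D3(BJ)/ma-def2-SVP (with p functions on hydrogen) in a conductor-like polarizable continuum model of dimethyl sulfoxide that comes to 10.2 kcal/mol.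

Next I bring in the vibrations, one kind of energy at a time. Zero-point energy comes first, and I write down a barrier in electronic energy with zero-point energy above the separated molecules at ωB97M-V/def2-TZVP//B3LYP-D3(BJ)/ma-def2-SVP (with p functions on hydrogen) in a conductor-like polarizable continuum model of dimethyl sulfoxide that comes to 11.3 kcal/mol. On to enthalpy, where I note a barrier in enthalpy above the separated molecules at ωB97M-V/def2-TZVP//B3LYP-D3(BJ)/ma-def2-SVP (with p functions on hydrogen) in a conductor-like polarizable continuum model of dimethyl sulfoxide that comes to 11.1 kcal/mol. Free energy is the next kind, and here the calculation has a barrier in free energy (harmonic, 1 atm) above the separated molecules at ωB97M-V/def2-TZVP//B3LYP-D3(BJ)/ma-def2-SVP (with p functions on hydrogen) in a conductor-like polarizable continuum model of dimethyl sulfoxide that comes to 23.8 kcal/mol.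

Now the soft vibrations. The treatment of low modes after Grimme places each vibration's entropy between that of a harmonic oscillator and that of a free rotor, the softer the vibration the closer to the rotor, while zero-point energy and enthalpy stay harmonic. With that treatment I get a barrier in free energy (low modes after Grimme, 1 atm) above the separated molecules at ωB97M-V/def2-TZVP//B3LYP-D3(BJ)/ma-def2-SVP (with p functions on hydrogen) in a conductor-like polarizable continuum model of dimethyl sulfoxide that comes to 24.9 kcal/mol.

The standard state is the last thing to change in the kind of energy. For the harmonic case I record a barrier in free energy (harmonic, 1 M) above the separated molecules at ωB97M-V/def2-TZVP//B3LYP-D3(BJ)/ma-def2-SVP (with p functions on hydrogen) in a conductor-like polarizable continuum model of dimethyl sulfoxide that comes to 21.9 kcal/mol. For the Grimme case I record a barrier in free energy (low modes after Grimme, 1 M) above the separated molecules at ωB97M-V/def2-TZVP//B3LYP-D3(BJ)/ma-def2-SVP (with p functions on hydrogen) in a conductor-like polarizable continuum model of dimethyl sulfoxide that comes to 23.0 kcal/mol.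

I go back to electronic energy and change the level of theory. In the calculation, keeping the structures of the saddle point and of the minima on both sides as B3LYP-D3(BJ)/ma-def2-SVP (with p functions on hydrogen) gave them, the barrier in electronic energy above the separated molecules in a conductor-like polarizable continuum model of dimethyl sulfoxide is 4.0 kcal/mol at B3LYP-D3(BJ)/ma-def2-SVP (with p functions on hydrogen), 6.0 kcal/mol at B3LYP-D3(BJ)/def2-TZVP, 5.8 kcal/mol at PBE0-D3(BJ)/def2-TZVP, 10.2 kcal/mol at ωB97X-D/def2-TZVP and 10.2 kcal/mol at ωB97M-V/def2-TZVP.

Where does the step lead? The calculation finds a -8.5 kcal/mol reaction energy in electronic energy between the minima at the two ends of the path at ωB97M-V/def2-TZVP//B3LYP-D3(BJ)/ma-def2-SVP (with p functions on hydrogen) in a conductor-like polarizable continuum model of dimethyl sulfoxide. The step also shows a -9.4 kcal/mol reaction energy in electronic energy between the minima at the two ends of the path at B3LYP-D3(BJ)/ma-def2-SVP (with p functions on hydrogen) in a conductor-like polarizable continuum model of dimethyl sulfoxide.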